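`CN(C)C(=O)[C:3]1=[CH:2][C@@H:4](C)[C:9](=[O:1])[CH2:7]1`

The bonds to watch are C4-C9 and C7-C9, in the step drawn as `CN(C)C(=O)[C:3]1=[CH:2][C@@H:4](C)[C:9](=[O:1])[CH2:7]1>>CN(C)C(=O)[C:3](/[CH:2]=[CH:4]\C)=[CH2:7].[C-:9]#[O+:1]`. Both break, and C9 leaves with O1 as `[C-]#[O+]`. No new pair of atoms is joined. What remains is a change of order along the chain and in the departing group: C4-C2 rises to a double bond, C3-C7 rises to a double bond, C2-C3 drops to a single bond, and C9-O1 rises to a triple bond. The five-membered ring of `C[C@@H:4]1[CH:2]=[C:3](C(=O)N(C)C)[CH2:7][C:9]1=[O:1]` opens, and `[CH2:7]=[C:3](/[CH:2]=[CH:4]\C)C(=O)N(C)C` carries the dimethylamide group on C3 and the methyl group on C4.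

As drawn, from left to right, this step is a cheletropic loss of carbon monoxide from a cyclic ketone to a diene.

At which level was the saddle point found? The saddle point and the minima on both sides were optimised at B3LYP-D3(BJ)/def2-SVP in gas phase. Every other level here is a single point on those geometries.

What does a change of level do to the barrier for this step? Each energy needs its terms stated. Unless something else is named, an energy here is an electronic energy at B3LYP-D3(BJ)/def2-SVP in the gas phase, and a barrier is counted from the reactant at its lowest located minimum.

Three other levels stand beside the geometry's own, and the shift to each comes ahead of any barrier. Take the first single point. Going from B3LYP-D3(BJ)/def2-SVP to B3LYP/6-31G(d)//B3LYP-D3(BJ)/def2-SVP, in electronic energy in the gas phase, moves the barrier, counted from the reactant at its lowest located minimum, by 0.2 kcal/mol, which counts as about the same.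

The next single point carries the same basis set as the one before. Going from B3LYP-D3(BJ)/def2-SVP to M06-2X/6-31G(d)//B3LYP-D3(BJ)/def2-SVP, in electronic energy in the gas phase, raises the barrier, counted from the reactant at its lowest located minimum, by 1.7 kcal/mol.

The last single point differs from the others in both parts of its name. Going from B3LYP-D3(BJ)/def2-SVP to ωB97M-V/def2-TZVP//B3LYP-D3(BJ)/def2-SVP, in electronic energy in the gas phase, raises the barrier, counted from the reactant at its lowest located minimum, by 2.7 kcal/mol.

How high, then, does the saddle point stand at each level? The barrier in electronic energy above the reactant at its lowest located minimum in the gas phase, always with the saddle point and the minima on both sides as optimised at B3LYP-D3(BJ)/def2-SVP, comes to 55.1 kcal/mol at B3LYP-D3(BJ)/def2-SVP, 55.0 kcal/mol at B3LYP/6-31G(d), 56.8 kcal/mol at M06-2X/6-31G(d) and 57.8 kcal/mol at ωB97M-V/def2-TZVP.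

How far apart do the two ends of the step lie, with the diene and carbon monoxide separated? The calculation gives a 30.2 kcal/mol reaction energy in electronic energy between the separate, relaxed molecules of the two sides at B3LYP-D3(BJ)/def2-SVP in the gas phase. Beside it stands a 28.5 kcal/mol reaction energy in electronic energy between the separate, relaxed molecules of the two sides at B3LYP/6-31G(d)//B3LYP-D3(BJ)/def2-SVP in the gas phase. Next comes a 29.1 kcal/mol reaction energy in electronic energy between the separate, relaxed molecules of the two sides at M06-2X/6-31G(d)//B3LYP-D3(BJ)/def2-SVP in the gas phase. The last entry is a 25.4 kcal/mol reaction energy in electronic energy between the separate, relaxed molecules of the two sides at ωB97M-V/def2-TZVP//B3LYP-D3(BJ)/def2-SVP in the gas phase.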